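How does the barrier of this step depend on the calculation behind it, and what can I allow for on a next step?

Let us start with the groups at the reacting atoms, as drawn in `C[C:4](C)=[N+:7]=[N-:2].C[C:5]#[C:9]c1ncco1>>C[C:4]1(C)[N:7]=[N:2][C:5](C)=[C:9]1c1ncco1`. As drawn, from left to right, this step is a 1,3-dipolar cycloaddition of a diazo compound to an alkyne. In `C[C:4](C)=[N+:7]=[N-:2]`, C4 carries two methyl groups and is doubly bonded to N7, which bears the positive charge; N7 is doubly bonded to the terminal N2, which bears the negative charge. In `C[C:5]#[C:9]c1ncco1`, C5 and C9 are the two ends of the triple bond: C5 carries a methyl group, and C9 carries an oxazole ring, attached through the ring carbon that lies between its oxygen and its nitrogen. Two bonds form: C4-C9 joins the diazo carbon to the alkyne carbon bearing the oxazole ring, and N2-C5 joins the terminal nitrogen to the alkyne carbon bearing the methyl group. C4-N7 drops to a single bond, and C9-C5 drops to a double bond. In the product `C[C:5]1=[C:9](c2ncco2)[C:4](C)(C)[N:7]=[N:2]1`, the new five-membered ring runs C4, N7, N2, C5, C9; N7 and N2 are neutral, and C4 now bears four single bonds.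

Barriers from the complex of the two partners, in electronic energy, in the gas phase, on geometries optimised at B3LYP-D3(BJ)/def2-SVP. At B3LYP-D3(BJ)/def2-SVP this step's barrier is 13.3 kcal/mol, at B3LYP-D3(BJ)/def2-TZVP 14.0 kcal/mol: a move by +0.7 kcal/mol. The median move among 54 steps of its class computed alike is +0.7 kcal/mol; the middle eight tenths reach from 0.0 kcal/mol to +1.2 kcal/mol: this step lies inside that span. The B3LYP-D3(BJ)/def2-TZVP barrier of a next step computed alike is estimated from its B3LYP-D3(BJ)/def2-SVP barrier by adding the class's median, and 0.7 kcal/mol is the allowance: it held in eight of ten or more of these steps. Taken as it is, this step's barrier at B3LYP-D3(BJ)/def2-SVP misses the one at B3LYP-D3(BJ)/def2-TZVP by 0.7 kcal/mol; the sum with the median is 14.0 kcal/mol, 0.0 kcal/mol the distance left: within the allowance. This step is one of the 54 steps counted.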